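`C=[CH:2][CH:8]=O.N[CH:4]=[CH2:6]`

As drawn, an oxygen doubly bonded to C8 and an amino group on C4 are the groups at the reacting atoms, and C2 carries a double bond to a methylene end. The reaction is `C=[CH:2][CH:8]=O.N[CH:4]=[CH2:6]>>C=[CH:2][CH:4](N)[CH2:6][CH:8]=O`. Sorted by what happens to the bonds, this step stands with steps that start from two molecules, from a public data set, recomputed at one level, in which likewise two carbon-carbon bonds form, a carbon-carbon bond breaks and a carbon-carbon double bond becomes a single bond. The class takes in which changing bonds share an atom and leaves out all else in a structure; in size the members go up to 10 non-hydrogen atoms. The aldehyde `C=[CH:2][CH:8]=O` is a chain of three carbons: C8 bears the carbonyl oxygen and one hydrogen, and its single bond runs to C2, which bears one hydrogen. The other molecule, `[CH2:6]=[CH:4]N`, has two carbons: C4 bears the amino group and one hydrogen, and C6 is a methylene end, double-bonded to C4. Neither molecule holds a ring as drawn. Two carbon-carbon bonds form, C4-C2 and C6-C8, and C8-C2 breaks and C4-C6 drops to a single bond. At the saddle point C2, C4, C6 and C8 make up a ring of four atoms. The product, `C=[CH:2][CH:4](N)[CH2:6][CH:8]=O`, is an open chain in which C4 bears the amino group, one hydrogen, C2 and C6, and C6 is a methylene between C4 and C8. The two barriers are taken from the separated molecules; one level serves throughout, B3LYP-D3(BJ)/def2-SVP in the gas phase, for geometries and harmonic frequencies too; in this class two molecules meet at the saddle point. Vibrations keep half a quantum each even at absolute zero: the zero-point energy; its change on the way to the saddle point goes into the barrier. This step's barrier: 45.6 kcal/mol in electronic energy, 47.0 kcal/mol with zero-point energy; the correction is +1.4 kcal/mol. 186 steps counted for the class: a median correction of +0.9 kcal/mol, four in five between +0.1 kcal/mol and +1.5 kcal/mol; this step's correction lies inside that range. On a further step of the class add 0.9 kcal/mol to the electronic barrier and keep a margin of 0.8 kcal/mol: that held in at least four of five counted steps. The rule's answer for this step is 46.5 kcal/mol, the calculated barrier 47.0 kcal/mol; they part by 0.5 kcal/mol: inside the margin.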